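`[CH:2]#[N+:9][NH-:4].CCC(=O)[C:6](C)=[CH2:3]`

Ring to keep in view: five atoms, C2, N9 and N4 from one molecule, C3 and C6 from the other. Written out, with labels on the reacting atoms, the step is `[CH:2]#[N+:9][NH-:4].CCC(=O)[C:6](C)=[CH2:3]>>CCC(=O)[C@@:6]1(C)[NH:4][N:9]=[CH:2][CH2:3]1`.

The step drawn here, read from left to right, is a 1,3-dipolar cycloaddition of a nitrile imine to an alkene.

The three-atom partner `[CH:2]#[N+:9][NH-:4]` is a chain of C2, N9 and N4. C2 carries one hydrogen and is drawn triple-bonded to N9, N9 bears the formal plus charge, and N4 bears the formal minus charge and one hydrogen. The other partner, `CCC(=O)[C:6](C)=[CH2:3]`, has a terminal methylene carbon C3 drawn double-bonded to C6. C6 carries a methyl group and a carbonyl group, and the carbonyl carbon carries an ethyl group.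

Reading the right side of the arrow: C2-C3 forms and N4-C6 forms, so the two ends of the chain are tied to the two alkene carbons and a ring closes. In `CCC(=O)[C@@:6]1(C)[NH:4][N:9]=[CH:2][CH2:3]1` that ring runs N4, N9, C2, C3, C6 and back to N4. C2-N9 is drawn double there, C3-C6 is drawn single, and both formal charges are gone. C6 ends up with four different groups on it. The carbonyl group and the ethyl group are drawn alike on both sides. In the calculation the transition state is s-cis: the non-reacting carbonyl group on C6 has its oxygen on the same side of its bond to C6 as the double bond C3-C6.

Open for now: the timing of the two new bonds and the place of the transition state.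

For the bonds, by bond order is meant the Wiberg bond order in the IAO basis, by charge the IAO charge. Do C2-C3 and N4-C6 change together or one after the other? Along the path C2-C3 changes before N4-C6. C2-C3 is half changed at 39% of the stretch of the path in which the bonds change, and N4-C6 is half changed at 62% of that stretch. The path has a single stage.

Next, the energies: here the level is B3LYP-D3(BJ)/def2-SVP in the gas phase, energies are told in electronic energy and a barrier is measured from the complex of the two partners, save where something else is named. Put a ruler on C2-C3 and N4-C6: 3% of the way along the stretch of the path in which the bonds change, the electronic energy at B3LYP-D3(BJ)/def2-SVP in the gas phase lies 2.9 kcal/mol above the complex of the two partners; C2-C3 measures 2.63 Å (bond order 0.08), N4-C6 measures 2.80 Å (0.04).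

Where does the transition state lie? The transition state comes at 27% of the stretch of the path in which the bonds change. How high is it? The optimised saddle point has a barrier that comes to 6.1 kcal/mol above the complex of the two partners, in electronic energy at B3LYP-D3(BJ)/def2-SVP in the gas phase. Beside it goes a barrier that comes to 8.8 kcal/mol above the complex of the two partners, in electronic energy at ωB97M-V/def2-TZVP//B3LYP-D3(BJ)/def2-SVP in the gas phase.

How far have the bond changes come there? Judged by how far the bond changes have come at the transition state, 22% on average (under 40% early, over 60% late), the transition state is early; the per cent of the stretch says where it lies on the way, which is another measure.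

Back to C2-C3 and N4-C6 at that spot: 27% of the way along the stretch of the path in which the bonds change, the electronic energy at B3LYP-D3(BJ)/def2-SVP in the gas phase lies 6.1 kcal/mol above the complex of the two partners; C2-C3 measures 2.23 Å (bond order 0.30), N4-C6 measures 2.60 Å (0.15).

At 27% of that stretch the path is not yet at its end: the energy there lies 59.1 kcal/mol above the minimum at the product end of the path. The calculation gives a reaction energy of -53.0 kcal/mol between the minima at the two ends of the path, in electronic energy at B3LYP-D3(BJ)/def2-SVP in the gas phase.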